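`O=[N+]([O-])c1ccc(/[CH:8]=[S+:3]/[O-:7])cc1.FC(F)(F)[C:1]#[CH:2]`

What does exchanging the 4-nitrophenyl group on C8 for an isopropyl group do to the barrier of this ring closure with the trifluoromethyl alkyne, and what does it do to the transition state?

The 4-nitrophenyl member is drawn as `O=[N+]([O-])c1ccc(/[CH:8]=[S+:3]/[O-:7])cc1.FC(F)(F)[C:1]#[CH:2]>>O=[N+]([O-])c1ccc([C@@H:8]2[S:3][O:7][CH:2]=[C:1]2C(F)(F)F)cc1`, and the isopropyl member as `CC(C)/[CH:8]=[S+:3]/[O-:7].FC(F)(F)[C:1]#[CH:2]>>CC(C)[C@H:8]1[S:3][O:7][CH:2]=[C:1]1C(F)(F)F`. In both, the varied group sits directly on C8, which also carries one hydrogen and is double-bonded to S3. S3 in turn carries O7. On the alkyne, C1 bears the trifluoromethyl group and C2 bears a hydrogen. C8-C1 forms and O7-C2 forms. C8-S3 drops to a single bond, and the triple bond C1-C2 becomes the double bond of the new ring. Five atoms make up that ring: C8, S3, O7, C2 and C1. The change therefore stands on an atom that gains a bond.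

From the structures, the forecaster reasoned that the trifluoromethyl group would make the alkyne electron-poor. The carbon-sulfur-oxygen unit would then have to supply the electrons. It reasoned that the isopropyl group would release electrons into that unit and would give up no conjugation when C8 bends. The 4-nitrophenyl group was expected to do the opposite. Its ring should conjugate with the carbon-sulfur double bond, and its nitro group should pull electron density out of the unit. Bending C8 should also sacrifice part of that conjugation. The forecaster concluded that the isopropyl member would have the lower barrier, by a gap that would come from lost conjugation and a donor-acceptor mismatch.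

Barriers are counted from the separated molecules; unless something else is named they are given in electronic energy, in the gas phase, at ωB97M-V/def2-TZVP//B3LYP-D3(BJ)/def2-SVP. The blind forecast that the isopropyl member would have the lower barrier does not hold: the barrier in electronic energy above the separated molecules at ωB97M-V/def2-TZVP//B3LYP-D3(BJ)/def2-SVP in the gas phase for the 4-nitrophenyl member, 15.0 kcal/mol, is lower than that for the isopropyl member, 16.2 kcal/mol. For the size of the gap, the blind forecast of 3.0 kcal/mol for the gap by which the isopropyl member would lie below the other, both barriers taken in electronic energy above the separated molecules at ωB97M-V/def2-TZVP//B3LYP-D3(BJ)/def2-SVP in the gas phase, came out 4.2 kcal/mol too large. Set side by side, the barrier in electronic energy above the separated molecules at ωB97M-V/def2-TZVP//B3LYP-D3(BJ)/def2-SVP in the gas phase of the 4-nitrophenyl member lies 1.2 kcal/mol below that of the isopropyl member.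

Now the transition state of each member. By bond order is meant the Wiberg bond order in the IAO basis, by charge the IAO charge, at B3LYP-D3(BJ)/def2-SVP. The varied group stands on C8. The forming bond at that atom is C8-C1, and its counterpart across the ring is O7-C2. For these two bonds and their four end atoms, the two members are about the same in the C8-C1 distance, the O7-C2 distance, the charge on C8, the charge on O7, the charge on C1 and the charge on C2, all at the transition state. On how evenly each member forms its two new bonds, O7-C2 and C8-C1 are about equally far along at the transition state of the 4-nitrophenyl member, and at the transition state of the isopropyl member, O7-C2 and C8-C1 are about equally far along. For the position along the path, the transition state is early in both members.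

The step ends in the closed five-membered ring, and the reaction energy in electronic energy between the separate, relaxed molecules of the two sides at ωB97M-V/def2-TZVP//B3LYP-D3(BJ)/def2-SVP in the gas phase for the isopropyl member, -61.2 kcal/mol, is lower than that for the 4-nitrophenyl member, -59.9 kcal/mol. One comparison of the barriers remains: the barrier in electronic energy above the separated molecules at B3LYP-D3(BJ)/def2-SVP in the gas phase for the isopropyl member, 5.0 kcal/mol, and that for the 4-nitrophenyl member, 5.1 kcal/mol, are about the same.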